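I need two new bonds in `Br[C:7]([CH:2]=[CH2:4])=[CH2:6].Fc1cc(F)cc([CH:1]=[O:3])c1>>Fc1cc(F)cc([C@@H:1]2[CH2:6][C:7](Br)=[CH:2][CH2:4][O:3]2)c1`: C6-C1 and C4-O3. C6 is the methylene end on the bromine-bearing carbon C7, and C4 is the methylene end on C2. C1 is the aldehyde carbon on the ring with two fluorines, and O3 is its oxygen. I walk around the new ring in the product: O3, C1, C6, C7, C2, C4. That makes six atoms. C1-O3 drops to a single bond. C6-C7 drops to a single bond. C2-C4 drops to a single bond, and C7-C2 rises to a double bond. The bromine stays on C7. As drawn, from left to right, this step is a hetero-Diels-Alder reaction of a diene with a heterodienophile.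

Now the saddle point. There the reacting atoms form a ring of six atoms, and the shape is endo. I take this saddle point and the minima on both sides as optimised at B3LYP-D3(BJ)/def2-SVP in gas phase. Every other level here is a single point on those geometries. I have three questions. What does going to each other level do to the barrier? How high is the barrier at each level? What is the reaction energy at each level?

One convention comes in now: unless the sentence names something else, read every energy as electronic energy at B3LYP-D3(BJ)/def2-SVP in the gas phase and every barrier as measured from the separated molecules.

I go through the other levels one functional after another, shifts before barriers. Going from B3LYP-D3(BJ)/def2-SVP to B3LYP/6-31G(d)//B3LYP-D3(BJ)/def2-SVP, in electronic energy in the gas phase, raises the barrier, counted from the separated molecules, by 10.5 kcal/mol. The next level keeps that basis set and has another functional. Going from B3LYP-D3(BJ)/def2-SVP to M06-2X/6-31G(d)//B3LYP-D3(BJ)/def2-SVP, in electronic energy in the gas phase, raises the barrier, counted from the separated molecules, by 2.0 kcal/mol. The third level has the basis set of the geometry's own level, with a functional of its own. Going from B3LYP-D3(BJ)/def2-SVP to ωB97X-D/def2-SVP//B3LYP-D3(BJ)/def2-SVP, in electronic energy in the gas phase, raises the barrier, counted from the separated molecules, by 3.2 kcal/mol.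

Now I write down the barriers themselves, in the same order. On the geometries optimised at B3LYP-D3(BJ)/def2-SVP, the saddle point's and those of the minima on both sides, the barrier in electronic energy above the separated molecules in the gas phase comes to 17.2 kcal/mol at B3LYP-D3(BJ)/def2-SVP, 27.7 kcal/mol at B3LYP/6-31G(d), 19.2 kcal/mol at M06-2X/6-31G(d) and 20.4 kcal/mol at ωB97X-D/def2-SVP.

The reaction energy is my last question, and I keep the same order. I start with a reaction energy that comes to -25.0 kcal/mol in electronic energy between the separate, relaxed molecules of the two sides at B3LYP-D3(BJ)/def2-SVP in the gas phase. Next I have a reaction energy that comes to -18.9 kcal/mol in electronic energy between the separate, relaxed molecules of the two sides at B3LYP/6-31G(d)//B3LYP-D3(BJ)/def2-SVP in the gas phase. The third entry is a reaction energy that comes to -31.9 kcal/mol in electronic energy between the separate, relaxed molecules of the two sides at M06-2X/6-31G(d)//B3LYP-D3(BJ)/def2-SVP in the gas phase. I finish with a reaction energy that comes to -31.5 kcal/mol in electronic energy between the separate, relaxed molecules of the two sides at ωB97X-D/def2-SVP//B3LYP-D3(BJ)/def2-SVP in the gas phase.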